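`F[B-:4](F)([CH2:2][CH:3]=[CH2:9])[N+:6](C1CCCC1)=[CH2:5]`

Six atoms make up the ring in which the bonds change: B4, C2, C3, C9, C5 and N6. The step as drawn is `F[B-:4](F)([CH2:2][CH:3]=[CH2:9])[N+:6](C1CCCC1)=[CH2:5]>>F[B:4](F)[N:6](C1CCCC1)[CH2:5][CH2:9][CH:3]=[CH2:2]`. The step drawn here, read from left to right, is a transfer of the allyl group from boron to the imine carbon within the adduct of an allylborane with an imine, over a ring of six, giving an aminoborane.

Start on the left. B4 carries two fluorine atoms, the allyl chain through C2, and N6, and it bears the formal negative charge. N6 bears the formal positive charge, holds a ring of five carbons, and is doubly bonded to C5, a methylene end. The allyl chain has its double bond between C3 and C9. Now read across the arrow. C9-C5 forms and C2-B4 breaks. C3-C2 rises to a double bond. C9-C3 drops to a single bond, and N6-C5 drops to a single bond. The formal charges are gone on the right. At the saddle point the six atoms lie as a boat.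

How high is the climb over this saddle point? What becomes of that height when the energy is counted another way, or when another method reads the same structures? And where does the step end?

Here the level is ωB97M-V/def2-TZVP//B3LYP-D3(BJ)/def2-SVP in the gas phase, energies are told in electronic energy and a barrier is measured from the reactant at its lowest located minimum, save where something else is named. For this saddle point the calculation gives a barrier of 18.4 kcal/mol in electronic energy above the reactant at its lowest located minimum at ωB97M-V/def2-TZVP//B3LYP-D3(BJ)/def2-SVP in the gas phase. Zero-point energy comes in next, and the step shows a barrier of 18.5 kcal/mol in electronic energy with zero-point energy above the reactant at its lowest located minimum at ωB97M-V/def2-TZVP//B3LYP-D3(BJ)/def2-SVP in the gas phase. The enthalpy count brings a barrier of 17.8 kcal/mol in enthalpy above the reactant at its lowest located minimum at ωB97M-V/def2-TZVP//B3LYP-D3(BJ)/def2-SVP in the gas phase. Free energy is the next kind, and here the step has a barrier of 19.3 kcal/mol in free energy (harmonic, 1 atm) above the reactant at its lowest located minimum at ωB97M-V/def2-TZVP//B3LYP-D3(BJ)/def2-SVP in the gas phase.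

The treatment of low modes after Grimme gives each vibration an entropy between that of a harmonic oscillator and that of a free rotor, closer to the rotor the softer the vibration, while zero-point energy and enthalpy stay harmonic. With that treatment the step has a barrier of 19.2 kcal/mol in free energy (low modes after Grimme, 1 atm) above the reactant at its lowest located minimum at ωB97M-V/def2-TZVP//B3LYP-D3(BJ)/def2-SVP in the gas phase. The standard state is the remaining choice, and the two treatments give a barrier of 19.3 kcal/mol in free energy (harmonic, 1 M) above the reactant at its lowest located minimum at ωB97M-V/def2-TZVP//B3LYP-D3(BJ)/def2-SVP in the gas phase and a barrier of 19.2 kcal/mol in free energy (low modes after Grimme, 1 M) above the reactant at its lowest located minimum at ωB97M-V/def2-TZVP//B3LYP-D3(BJ)/def2-SVP in the gas phase.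

Now keep the structures and change the method: one set of structures, the saddle point and the minima on both sides as optimised at B3LYP-D3(BJ)/def2-SVP, gives a barrier in electronic energy above the reactant at its lowest located minimum in the gas phase of 13.8 kcal/mol at B3LYP-D3(BJ)/def2-SVP, 16.0 kcal/mol at B3LYP/6-31G(d), 17.0 kcal/mol at M06-2X/def2-TZVP and 18.4 kcal/mol at ωB97M-V/def2-TZVP. Set against the method that made the geometries, going from B3LYP-D3(BJ)/def2-SVP to B3LYP/6-31G(d)//B3LYP-D3(BJ)/def2-SVP, in electronic energy in the gas phase, raises the barrier, counted from the reactant at its lowest located minimum, by 2.2 kcal/mol. In the same comparison, going from B3LYP-D3(BJ)/def2-SVP to M06-2X/def2-TZVP//B3LYP-D3(BJ)/def2-SVP, in electronic energy in the gas phase, raises the barrier, counted from the reactant at its lowest located minimum, by 3.2 kcal/mol.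

Continuum solvent comes in at the end of this survey. With the first solvent, going from the gas phase to a conductor-like polarizable continuum model of toluene at B3LYP-D3(BJ)/def2-SVP, in electronic energy, raises the barrier, counted from the reactant at its lowest located minimum, by 1.5 kcal/mol, and going from the gas phase to the SMD (solvation model based on density) continuum model of toluene at B3LYP-D3(BJ)/def2-SVP, in electronic energy, raises the barrier, counted from the reactant at its lowest located minimum, by 1.4 kcal/mol. With the second solvent, going from the gas phase to a conductor-like polarizable continuum model of acetonitrile at B3LYP-D3(BJ)/def2-SVP, in electronic energy, raises the barrier, counted from the reactant at its lowest located minimum, by 2.7 kcal/mol, and going from the gas phase to the SMD (solvation model based on density) continuum model of acetonitrile at B3LYP-D3(BJ)/def2-SVP, in electronic energy, raises the barrier, counted from the reactant at its lowest located minimum, by 2.8 kcal/mol.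

The step ends with a reaction energy of -24.6 kcal/mol in electronic energy between the minima at the two ends of the path at B3LYP-D3(BJ)/def2-SVP in the gas phase. The step also carries a reaction energy of -24.9 kcal/mol in electronic energy between the minima at the two ends of the path at ωB97M-V/def2-TZVP//B3LYP-D3(BJ)/def2-SVP in the gas phase.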